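`Fc1ccccc1[C:5]#[N+:8][S-:9].CO[C:6]#[C:3]C`

I start with what is drawn. In one partner the fluorophenyl group sits on C5. C5 is triple-bonded to N8, which bears the formal positive charge, and N8 carries S9, which bears the formal negative charge. In the other partner a methoxy group sits on C6 and a methyl group sits on C3, with a triple bond between C6 and C3. Here is the step: `Fc1ccccc1[C:5]#[N+:8][S-:9].CO[C:6]#[C:3]C>>CO[c:6]1[s:9][n:8][c:5](-c2ccccc2F)[c:3]1C`. Two bonds form: C5-C3 and S9-C6. The product holds a five-membered ring of sulfur, nitrogen and three carbons.

The step drawn here, read from left to right, is a 1,3-dipolar cycloaddition of a nitrile sulfide to an alkyne.

What should the structures lead to? The forecaster reasoned that the methoxy group pushed electron density onto C3. It reasoned that C6 took on partial positive character. The forecaster judged C5 the electrophilic end of the dipole and S9 the nucleophilic end. It concluded that this pairing suited the polarities of both partners. The forecaster thought the fluorophenyl group sharpened the electrophilic character of C5. It assumed that such fragile, high-energy dipoles had small distortion costs. The climb should then be easy.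

For the product, the forecaster reasoned that two pi bonds were traded for two sigma bonds. It argued that a high-energy dipole was consumed and that the new ring gained its full stabilisation. The weaker sulfur bonds should temper the value, and the unstable dipole should compensate. The reaction energy should be strongly negative.

Now I want numbers. What follows is electronic energy at ωB97M-V/def2-TZVP on geometries from B3LYP-D3(BJ)/def2-SVP in the gas phase wherever nothing else is named, with each barrier counted from the separated molecules. The calculation finds a barrier in electronic energy above the separated molecules at ωB97M-V/def2-TZVP//B3LYP-D3(BJ)/def2-SVP in the gas phase that comes to 13.4 kcal/mol. The blind forecast of 11.0 kcal/mol for the barrier in electronic energy above the separated molecules at ωB97M-V/def2-TZVP//B3LYP-D3(BJ)/def2-SVP in the gas phase was 2.4 kcal/mol too low.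

From where do I count? A second zero gives a barrier in electronic energy above the complex of the two partners at ωB97M-V/def2-TZVP//B3LYP-D3(BJ)/def2-SVP in the gas phase that comes to 20.5 kcal/mol. Now the gap between the two zeros. Counted from the complex of the two partners the barrier in electronic energy at B3LYP-D3(BJ)/def2-SVP in the gas phase is 8.8 kcal/mol higher than counted from the separated molecules. Keep basis-set superposition in mind: with a double-zeta basis, partners that sit close use each other's basis functions, so the complex and the saddle point both come out a few kcal/mol too low relative to the separated molecules.

I keep the geometries. Only the method changes. On the geometries optimised at B3LYP-D3(BJ)/def2-SVP, the saddle point's and those of the minima on both sides, the barrier in electronic energy above the separated molecules in the gas phase comes to 10.4 kcal/mol at B3LYP-D3(BJ)/def2-SVP, 15.5 kcal/mol at ωB97X-D/6-311+G(d,p), 13.8 kcal/mol at ωB97X-D/def2-SVP and 13.4 kcal/mol at ωB97M-V/def2-TZVP. I spell out two of those steps. In electronic energy in the gas phase, the change from B3LYP-D3(BJ)/def2-SVP to ωB97X-D/6-311+G(d,p)//B3LYP-D3(BJ)/def2-SVP raises the barrier, counted from the separated molecules, by 5.1 kcal/mol. Likewise, in electronic energy in the gas phase, the change from B3LYP-D3(BJ)/def2-SVP to ωB97X-D/def2-SVP//B3LYP-D3(BJ)/def2-SVP raises the barrier, counted from the separated molecules, by 3.4 kcal/mol.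

Last comes the surrounding medium. Going from the gas phase to a conductor-like polarizable continuum model of acetonitrile at B3LYP-D3(BJ)/def2-SVP, in electronic energy, raises the barrier, counted from the separated molecules, by 1.8 kcal/mol. Next, going from the gas phase to the SMD (solvation model based on density) continuum model of acetonitrile at B3LYP-D3(BJ)/def2-SVP, in electronic energy, raises the barrier, counted from the separated molecules, by 2.4 kcal/mol. I turn to the second solvent. Going from the gas phase to a conductor-like polarizable continuum model of toluene at B3LYP-D3(BJ)/def2-SVP, in electronic energy, moves the barrier, counted from the separated molecules, by 1.0 kcal/mol, which counts as about the same. Next, going from the gas phase to the SMD (solvation model based on density) continuum model of toluene at B3LYP-D3(BJ)/def2-SVP, in electronic energy, raises the barrier, counted from the separated molecules, by 2.3 kcal/mol.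

Where does the step lead? The path delivers a reaction energy in electronic energy between the minima at the two ends of the path at ωB97M-V/def2-TZVP//B3LYP-D3(BJ)/def2-SVP in the gas phase that comes to -82.9 kcal/mol. It also shows a reaction energy in electronic energy between the minima at the two ends of the path at B3LYP-D3(BJ)/def2-SVP in the gas phase that comes to -72.9 kcal/mol. The separate molecules give a reaction energy in electronic energy between the separate, relaxed molecules of the two sides at ωB97M-V/def2-TZVP//B3LYP-D3(BJ)/def2-SVP in the gas phase that comes to -92.4 kcal/mol. The blind forecast of -75.0 kcal/mol for the reaction energy in electronic energy between the separate, relaxed molecules of the two sides at ωB97M-V/def2-TZVP//B3LYP-D3(BJ)/def2-SVP in the gas phase was 17.4 kcal/mol too high.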